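Which bonds change when the diene `[CH2:8]=[CH:6][C:9](=[CH2:3])Br` meets the nitroso compound `C[N:7]=[O:1]`, and what barrier does the step carry? Bromine sits on C9, one of the two inner carbons of the diene, and C9 also carries the methylene end C3. The other inner carbon, C6, bears one hydrogen and carries the methylene end C8. In the second molecule a methyl group sits on N7, which is doubly bonded to O1, and O1 bears nothing further. The reaction as drawn is `Br[C:9]([CH:6]=[CH2:8])=[CH2:3].C[N:7]=[O:1]>>C[N:7]1[CH2:8][CH:6]=[C:9](Br)[CH2:3][O:1]1`. The step drawn here, read from left to right, is a hetero-Diels-Alder reaction of a diene with a heterodienophile.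

The four diene carbons C3, C9, C6 and C8 form a chain, with the double bonds C9-C3 and C8-C6 at its two ends and the single bond C6-C9 between them. The two atoms N7 and O1 of the nitroso unit become linked to the two ends of that chain. The pairing as drawn joins nitrogen to the methylene end next to C6, and oxygen to the methylene end next to the bromine-bearing carbon. C8-N7 forms, and C3-O1 forms. No bond breaks outright. C9-C3 drops to a single bond, C8-C6 drops to a single bond, and N7-O1 drops to a single bond. C6-C9 rises to a double bond. What is new in `C[N:7]1[CH2:8][CH:6]=[C:9](Br)[CH2:3][O:1]1` is a ring of six atoms, with nitrogen bonded directly to oxygen, the bromine on the ring alkene carbon C9, and the methyl group on the ring nitrogen.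

Gas phase, electronic energies, barriers from the separated molecules; the geometries come from B3LYP-D3(BJ)/def2-SVP. Between M06-2X/def2-TZVP and ωB97M-V/def2-TZVP this step's barrier moves by +1.2 kcal/mol: from 12.1 kcal/mol to 13.3 kcal/mol. Of its class 638 steps are computed alike: for them that move has a median of -0.2 kcal/mol, and eight of ten lie between -1.2 kcal/mol and +0.8 kcal/mol: this step lies over the upper end of that span. A small median move, -0.2 kcal/mol: on a next step of this class computed alike allow for 1.0 kcal/mol around the barrier at M06-2X/def2-TZVP with the median added: so near the sum came to the barrier at ωB97M-V/def2-TZVP in eight of ten or more of these steps. Tried on this step: 11.9 kcal/mol expected, 13.3 kcal/mol found at ωB97M-V/def2-TZVP: off by 1.4 kcal/mol, outside the allowance.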